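`[CH2:7]=[N+:8]=[N-:5].C[C:4]([N+](=O)[O-])=[CH2:3]>>C[C@@:4]1([N+](=O)[O-])[N:5]=[N:8][CH2:7][CH2:3]1`

`[CH2:7]=[N+:8]=[N-:5].CN(C)C(=O)[C:4](C)=[CH2:3]>>CN(C)C(=O)[C@:4]1(C)[N:5]=[N:8][CH2:7][CH2:3]1`

As drawn, from left to right, either reaction is a 1,3-dipolar cycloaddition of a diazo compound to an alkene.

Both reactions start from the same dipole, diazomethane, whose chain runs from the methylene carbon C7 through the central nitrogen N8, with a formal positive charge, to the terminal nitrogen N5, with a formal negative charge. Both alkenes share one frame: a terminal methylene carbon C3 doubly bonded to C4, and a methyl group on C4. In both reactions C7-C3 forms and N5-C4 forms, joining the ends of the chain to the two alkene carbons. No bond breaks outright as drawn; C7-N8 drops to a single bond and C3-C4 drops to a single bond. The one group that is changed is the second substituent on C4. In the nitro member it is a nitro group bound through its nitrogen; in the dimethylcarbamoyl member it is a carbonyl group bound through its carbon, with a dimethylamino group on that carbonyl carbon. This group sits directly on C4, an atom that takes part in a new bond. Each product is a five-membered ring of C3, C4, N5, N8 and C7, with a double bond between N5 and N8. Its C4 carries the methyl group, the changed group, N5 and C3, all by single bonds.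

A gap is called only where it is larger than 1.0 kcal/mol; the level and the medium stay the same throughout: B3LYP-D3(BJ)/def2-SVP, in the gas phase; both kinds of energy are asked on one set of geometries, optimised at B3LYP-D3(BJ)/def2-SVP, with the harmonic frequencies from there; either member's barrier starts from the separated molecules; a free energy here means 298.15 K and an ideal gas at 1 atm for every molecule; at the saddle point the two molecules move as one: of two molecules' translation and rotation only one molecule's is left, and the free energy counts that loss where the electronic energy does not. The nitro member comes to a barrier of 5.6 kcal/mol in electronic energy, the dimethylcarbamoyl member to one of 10.1 kcal/mol; the gap is 4.5 kcal/mol, and the lower barrier is the nitro member's. In free energy the barrier is 19.3 kcal/mol for the nitro member and 24.2 kcal/mol for the dimethylcarbamoyl member; between the two lies a gap of 4.9 kcal/mol, the nitro member being the lower. The change from electronic energy to free energy moves the nitro member's barrier by +13.7 kcal/mol and the dimethylcarbamoyl member's by +14.1 kcal/mol; the dimethylcarbamoyl member's barrier less the nitro member's makes a gap of +4.5 kcal/mol before the change and of +4.9 kcal/mol after, a move of 0.4 kcal/mol. Taking the counted pairs of the class together, 122 pairs of 139 reactions, a single barrier moves by a median of 13.7 kcal/mol, the gap of a pair by a median of 0.5 kcal/mol, signs left aside; eight of ten gaps keep within 1.0 kcal/mol; the order that is called in electronic energy, in 102 pairs, stands in free energy in 99, is turned round in none and is too close to call in 3; this pair is one of those counted. As for a further pair of this class, the gap in free energy is estimated as the gap in electronic energy, plus or minus 1.0 kcal/mol in eight cases of ten; against a gap's 0.5 kcal/mol, a barrier's own median move is 13.7 kcal/mol: twice as much or more; what is counted is how the change of the kind of energy carries through a pair, not the error of the harmonic treatment. Worked on this pair: a move of 0.4 kcal/mol, within the 1.0 kcal/mol that eight of ten keep; the nitro member has the lower barrier in electronic energy and in free energy alike: the order holds.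

How often such an estimate holds was counted on some computed cases of the class; for further cases it may hold less often.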